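The open chain on the left has a ketene carbon at one end and a carbon bearing a trifluoromethoxy group at the other: `O=[C:7]=[CH:5]/[CH:6]=[CH:1]\[CH:8]=[CH:3]\OC(F)(F)F>>O=[C:7]1[CH:5]=[CH:6][CH:1]=[CH:8][C@H:3]1OC(F)(F)F`. As drawn, from left to right, this step is a six-electron ring closure of a dienylketene to a cyclohexa-2,4-dienone. C7 is the ketene carbon: it bears no hydrogen, and its two partners are the oxygen and C5. C3 bears one hydrogen beside the trifluoromethoxy group, and its carbon partner is C8. Between these two ends lie C5, C6, C1 and C8, each with one hydrogen. C7-C3 forms, and it is the one new bond of the step. C7-C5 drops to a single bond, C6-C1 drops to a single bond, and C8-C3 drops to a single bond. C5-C6 rises to a double bond, and C1-C8 rises to a double bond. The product is a six-membered carbon ring with a ketone at C7. C3 now has four different partners: hydrogen, the oxygen of its substituent, C7 and C8. The product is drawn with one defined configuration at that carbon. A barrier is counted from the minimum at the reactant end of the path; the structures are the gas-phase ones throughout, and a solvent model is laid on them in single-point calculations; the barriers told here are electronic energies, all at B3LYP-D3(BJ)/def2-SVP. For this step a barrier of 7.3 kcal/mol in the gas phase stands beside one of 7.0 kcal/mol in a conductor-like polarizable continuum model of toluene, a shift of -0.3 kcal/mol with the change of medium. Taking the 67 counted steps of the class together, the shifts centre on a median of -0.2 kcal/mol, with eight of ten inside -0.3 kcal/mol to -0.1 kcal/mol; this step is one of the counted; it lies at the lower edge of that span. If a further step of this class is in question, the estimate of the barrier in the conductor-like model of toluene is the value in the gas phase less 0.2 kcal/mol; the margin that goes with the estimate is 0.1 kcal/mol (so far does the span reach from its median); such a margin leaves the continuum model's own error aside. Carried out on this step, the rule gives 7.3 kcal/mol less 0.2 kcal/mol, that is 7.1 kcal/mol; in the conductor-like model of toluene the calculation finds 7.0 kcal/mol, and that leaves 0.1 kcal/mol, inside the margin; with nothing taken off the gap would be 0.3 kcal/mol.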